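Start with what the drawn structures show. The reactant is `[H]/N=[CH:5]\[C:4](=C)/[N:7]=[C:2](\C)CN`. C4 is a carbon with a double bond to a terminal methylene group; it also carries C5 and N7. C5 is the carbon of an imine whose nitrogen bears a hydrogen. N7 is an imine nitrogen, doubly bonded to C2, and C2 carries a methyl group and an aminomethyl group. In the product `[H]/N=[CH:5]\[N+:7]([C-:4]=C)=[C:2](\C)CN` the same groups are present, but C5 now sits on N7.

Which bonds must change? C5-N7 forms and C4-C5 breaks. N7 is drawn with a formal positive charge in the product and C4 with a formal negative charge. The three reacting atoms C4, C5 and N7 make up a ring of three atoms at the transition state.

What would one expect from the structures alone? The forecaster reasoned that nothing beyond the shift of C5 takes place, so that the path should run through a single transition state. The forecaster judged the charge-separated product to lie high above the neutral reactant, so the transition state was expected to come close to the product. The barrier was expected to be the cost of reaching that product plus a further cost for the bridged arrangement. The forecaster thought that the migrating carbon must let go of C4 to reach N7, so that the breaking bond would change ahead of the forming one.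

Two conventions are needed to follow the path. On the energies, barriers are counted from the minimum at the reactant end of the path; unless something else is named they are given in electronic energy, in the gas phase, at B3LYP-D3(BJ)/def2-SVP. On the bonds, by bond order is meant the Wiberg bond order in the IAO basis.

Where do C5 and N7 stand in the opening part of the stretch, and what does C5 still have with C4? The calculation gives a point there: at 24% of the stretch of the path in which the bonds change the electronic energy at B3LYP-D3(BJ)/def2-SVP in the gas phase is 36.5 kcal/mol above the minimum at the reactant end of the path, with C5-N7 at 2.09 Å (bond order 0.09), C4-C5 at 1.55 Å (0.93).

The next thing to look at is the top of the profile, again with both bonds to C5 in view. According to the calculation, at 73% of that stretch the energy is 75.2 kcal/mol, with C5-N7 at 1.55 Å (bond order 0.73), C4-C5 at 1.83 Å (0.48).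

How many stages does the path have? On the shape of the path, the blind forecast that the path would run in one stage holds: along the path the bonds change in one stage.

Where does the transition state lie? On its position, the forecast that the transition state would be late holds: judged by how far the bond changes have come, the transition state is late.

In what sequence do the two bonds change? On the sequence, the forecast that C4-C5 would change before C5-N7 along the path is one that the numbers lean against: the bond orders at the top of the profile put C5-N7 ahead, though not by enough on every measure for a firm call.

How high is the climb? For this shift the calculation gives a barrier of 75.2 kcal/mol in electronic energy above the minimum at the reactant end of the path at B3LYP-D3(BJ)/def2-SVP in the gas phase. With the energy taken again on the same geometry, the calculation gives a barrier of 80.2 kcal/mol in electronic energy above the minimum at the reactant end of the path at ωB97M-V/def2-TZVP//B3LYP-D3(BJ)/def2-SVP in the gas phase. On the height, the blind forecast of 52.0 kcal/mol for the barrier in electronic energy above the minimum at the reactant end of the path at B3LYP-D3(BJ)/def2-SVP in the gas phase came out 23.2 kcal/mol too low.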